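Start with the reactant, `C[C@@H:5]1[CH:1]=[C:2](Br)[CH2:7][C:3](=O)[O:8]1`. It is a six-membered lactone with one double bond in the ring. C5 carries the methyl group and one hydrogen, is the stereocentre, and is bonded to the ring oxygen O8 and to the alkene carbon C1. The other alkene carbon, C2, carries the bromine. C7 is a methylene group lying between C2 and the carbonyl carbon C3, and C3 is also bonded to O8, so C3 and O8 belong to the ester group.

The reaction as drawn is `C[C@@H:5]1[CH:1]=[C:2](Br)[CH2:7][C:3](=O)[O:8]1>>C/[CH:5]=[CH:1]\[C:2](Br)=[CH2:7].O=[C:3]=[O:8]`. One ring goes in, and two separate molecules come out: the diene `C=C(Br)/C=C\C` and carbon dioxide `O=C=O`.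

Now walk around the ring. The carbon of the carbon dioxide is C3, and one of its oxygens is O8, so C7-C3 breaks and C5-O8 breaks. That cuts the ring into two fragments: the unit holding C3 and O8, and the four-carbon chain C7, C2, C1, C5. On the small fragment, O8-C3 rises to a double bond, which leaves C3 with two double bonds to oxygen. On the chain, C7-C2 rises to a double bond and C1-C5 rises to a double bond, while C2-C1 drops to a single bond. So the old ring alkene becomes the single bond in the middle of the diene. The bromine stays on C2, and C7 ends as a terminal methylene group. C5 keeps its methyl group and its hydrogen and stops being a stereocentre; as drawn, the methyl group and C2 stand cis across C1-C5. No hydrogen changes its carbon. As drawn, every ring bond changes and no bond outside the ring does.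

Each number in a solvent rests on single points at the gas-phase geometries, in electronic energy at B3LYP-D3(BJ)/def2-SVP, and is set against the gas phase; the barrier is counted from the minimum at the reactant end of the path; up to 0.5 kcal/mol counts as about the same. The calculation gives this step a barrier of 42.4 kcal/mol in the gas phase. In the conductor-like model acetonitrile lowers the barrier by 2.7 kcal/mol and toluene lowers it by 1.3 kcal/mol. In SMD acetonitrile lowers the barrier by 2.0 kcal/mol and toluene lowers it by 0.7 kcal/mol. For acetonitrile SMD leaves the barrier 0.7 kcal/mol above the conductor-like model's, the larger of the two gaps between the models. Charges are IAO charges. The labelled atoms are the ring atoms C1, C2, C3, C5, C7 and O8 as drawn; at them C7-C3 and C5-O8 break, C7-C2, C1-C5 and O8-C3 each rise to a double bond, and C2-C1 drops to a single bond. At the transition state the labelled atoms bear 0.13 e more charge, signs aside, than at the reactant end of the path. Of every 100 steps computed alike whose labelled atoms bear over 0.10 e more charge, signs aside, at the transition state, acetonitrile in the conductor-like model lowers the barrier in 64, leaves it about the same in 20 and raises it in 16: this step is one of the 64 with the lower barrier; in SMD acetonitrile lowers this step's barrier.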